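`CO[C:6]1=[CH:3][CH:9]=[CH:7][C@@H:4]1[SiH3:2]>>CO[C:6]1([SiH3:2])[CH:3]=[CH:9][CH:7]=[CH:4]1`

`CC(C)C[C:6]1=[CH:3][CH:9]=[CH:7][C@@H:4]1[SiH3:2]>>CC(C)C[C:6]1([SiH3:2])[CH:3]=[CH:9][CH:7]=[CH:4]1`

The two reactions drawn here belong to one class: read from left to right, each is a [1,5]-sigmatropic shift of a silyl group around a cyclopentadiene ring.

The methoxy member and the isobutyl member share one five-membered carbon ring with two double bonds and a single saturated ring carbon. Read around the ring, the atoms run C6, C3, C9, C7, C4, and C4 is bonded back to C6. In both reactants the drawn double bonds are C6-C3 and C9-C7, and C4 carries a hydrogen and the silyl group, whose silicon atom is Si2. The drawn change is also shared: Si2-C6 forms and Si2-C4 breaks, so the silyl group ends on the ring neighbour of the carbon that held it. In the same step, C6-C3 and C9-C7 each drop to a single bond, while C4-C7 and C3-C9 each rise to a double bond. One group differs between the two reactions, and it stands on C6, the atom that gains the bond to Si2. In the methoxy member it is joined to C6 through oxygen; in the isobutyl member, through a methylene carbon. Each product is a cyclopentadiene in which C6 is the saturated ring carbon, bearing both the silyl group and the group that differs.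

Both kinds of energy rest on the geometries computed at B3LYP-D3(BJ)/def2-SVP, and the harmonic frequencies are computed there too; the level B3LYP-D3(BJ)/def2-SVP and the gas phase apply to every barrier here; which barrier is the lower is said only for gaps over 1.0 kcal/mol; the two barriers have the same kind of zero: the reactant at its lowest located minimum; 298.15 K and 1 atm, ideal gas, are the conditions of the free energies.

The methoxy member comes to a barrier of 20.9 kcal/mol in electronic energy, the isobutyl member to one of 15.3 kcal/mol; between the two lies a gap of 5.6 kcal/mol, the isobutyl member being the lower.

The barriers in free energy are 21.2 kcal/mol for the methoxy member and 16.0 kcal/mol for the isobutyl member; the isobutyl member's is the lower by 5.2 kcal/mol.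

Between electronic energy and free energy the two barriers move by +0.3 kcal/mol (the methoxy member) and +0.7 kcal/mol (the isobutyl member); the gap between the two, counted as the isobutyl member's barrier less the methoxy member's, changes from -5.6 kcal/mol to -5.2 kcal/mol, by 0.4 kcal/mol.

With 132 pairs of 107 reactions of this class counted, a single barrier moves by a median of 0.5 kcal/mol, the gap of a pair by a median of 0.3 kcal/mol, signs left aside; eight of ten gaps stay within 0.6 kcal/mol; counted over the 98 pairs whose gap is called in electronic energy: the same order in free energy in 93, the other order in none, too close to call in 5; this pair is one of those counted.

With a further pair of the class in view, the gap in electronic energy stands for the gap in free energy, give or take 0.6 kcal/mol in eight cases of ten; a barrier by itself moves by 0.5 kcal/mol in the median, more than a gap (0.3 kcal/mol) but less than twice as far; these numbers are on the change of the kind of energy alone, not on how true the harmonic treatment is.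

Here the gap moves by 0.4 kcal/mol, which is within the allowance of 0.6 kcal/mol; the isobutyl member has the lower barrier in electronic energy and in free energy alike: the order holds.

How often such an estimate holds was counted on some computed cases of the class; for further cases it may hold less often.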